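Question: what happens to the bonds and to the energy along the path of the step `CC[C:6]#[N+:7][O-:1].C[C:9](C(F)(F)F)=[O:5]>>CC[C:6]1=[N:7][O:1][C@@:9](C)(C(F)(F)F)[O:5]1`?

On the left, C6 carries an ethyl group and is triple-bonded to N7; N7 bears a positive formal charge and is joined to O1, which bears a negative one. In the other reactant, C9 carries a methyl group and a trifluoromethyl group and is double-bonded to O5. On the right, C9 holds O1, O5, the methyl group and the trifluoromethyl group, the ethyl group stays on C6, and N7 and O1 carry no formal charge.

As drawn, from left to right, this step is a 1,3-dipolar cycloaddition of a nitrile oxide to a carbonyl group.

Two bonds form, C6-O5 and O1-C9, and a ring of five atoms closes in the drawing: C6, N7, O1, C9 and O5. C6-N7 is drawn triple on the left and double on the right. O5-C9 drops to a single bond. What the drawing leaves open are the height of the barrier and the place of the transition state on the path.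

Two conventions apply to all that comes. Throughout, the level is B3LYP-D3(BJ)/def2-SVP in the gas phase, the energies are given in electronic energy and a barrier is counted from the complex of the two partners, unless something else is named. Likewise, by bond order is meant the Wiberg bond order in the IAO basis.

The stretch of the path in which the bonds change is the part to follow, with C6-O5 and O1-C9 as the two distances to read. At 1% of the stretch of the path in which the bonds change, the electronic energy at B3LYP-D3(BJ)/def2-SVP in the gas phase is 5.7 kcal/mol above the complex of the two partners, with C6-O5 at 2.48 Å (bond order 0.03), O1-C9 at 2.38 Å (0.09).

How high is the barrier on this path? The computed path has a barrier of 14.4 kcal/mol at B3LYP-D3(BJ)/def2-SVP in the gas phase, in electronic energy, above the complex of the two partners. Beside it stands a barrier of 13.7 kcal/mol at ωB97M-V/def2-TZVP//B3LYP-D3(BJ)/def2-SVP in the gas phase, in electronic energy, above the complex of the two partners.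

Where on the stretch does the transition state lie? The transition state lies at 43% of the stretch of the path in which the bonds change.

Is that transition state early or late? Early or late is judged here by the bond orders: on average the two forming bonds have come 30% of their way at the transition state (early under 40%, late over 60%), which makes it early; the place on the way, in per cent of the stretch, is a second measure. Along the path the bonds change in one stage.

Beyond the transition state the two bonds to look at are again C6-O5 and O1-C9. At 76% of the stretch of the path in which the bonds change, the electronic energy at B3LYP-D3(BJ)/def2-SVP in the gas phase is 2.1 kcal/mol below the complex of the two partners, with C6-O5 at 1.63 Å (bond order 0.75), O1-C9 at 1.75 Å (0.68).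

The path goes on beyond the point at 76% of that stretch: the energy there is still 25.3 kcal/mol above the minimum at the product end of the path. The step as a whole comes with a -27.4 kcal/mol reaction energy at B3LYP-D3(BJ)/def2-SVP in the gas phase, in electronic energy, between the minima at the two ends of the path. B3LYP-D3(BJ)/def2-SVP puts this step's reaction energy too high: on the same geometries ωB97M-V/def2-TZVP gives -36.7 kcal/mol.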